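In `c1ccc([N+:9](=[CH2:6])[O-:3])cc1.COCC[C:5]#[CH:8]>>COCC[C:5]1=[CH:8][O:3][N:9](c2ccccc2)[CH2:6]1` two bonds have to be made, C6-C5 and O3-C8, and no bond has to be broken outright: no atom leaves either molecule. C6-C5 is a new carbon-carbon bond and O3-C8 a new carbon-oxygen bond. C6-N9, drawn double, drops to a single bond. C5-C8, drawn triple, drops to a double bond. One partner, `[CH2:6]=[N+:9]([O-:3])c1ccccc1`, carries a phenyl group on N9, which bears the formal positive charge; O3, bonded to N9, bears the formal negative charge, and C6 is a methylene end. The other, `[CH:8]#[C:5]CCOC`, is a terminal alkyne: C8 carries the hydrogen, and C5 carries a chain of two methylene groups ending in a methoxy group. The three atoms O3, N9 and C6 meet the two atoms C5 and C8, so a ring closes. The product, `COCC[C:5]1=[CH:8][O:3][N:9](c2ccccc2)[CH2:6]1`, holds a five-membered ring. That ring runs through O3, N9, C6, C5 and C8. N9 keeps the phenyl group, C5 keeps the chain, and C8 keeps its hydrogen.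

The step drawn here, read from left to right, is a 1,3-dipolar cycloaddition of a nitrone to an alkyne.

Open are the place of the transition state on the path, its height, and the progress of the forming bonds there. Unless the sentence names something else, read every energy as electronic energy at B3LYP-D3(BJ)/def2-SVP in the gas phase and every barrier as measured from the complex of the two partners. Here by bond order is meant the Wiberg bond order in the IAO basis. The two distances to follow are C6-C5 and O3-C8, each with its bond order. At 1% of the stretch of the path in which the bonds change, the electronic energy at B3LYP-D3(BJ)/def2-SVP in the gas phase is 5.4 kcal/mol above the complex of the two partners, with C6-C5 at 2.67 Å (bond order 0.06), O3-C8 at 2.52 Å (0.06).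

Where does the transition state lie? 37% of the stretch of the path in which the bonds change lies before the transition state. How high does it stand? The calculation gives a 12.9 kcal/mol barrier at B3LYP-D3(BJ)/def2-SVP in the gas phase, in electronic energy, above the complex of the two partners. Beside it stands a 17.1 kcal/mol barrier at ωB97M-V/def2-TZVP//B3LYP-D3(BJ)/def2-SVP in the gas phase, in electronic energy, above the complex of the two partners. How far have the two forming bonds come at that saddle point? The two forming bonds have made 30% of their change in bond order at the transition state, on average: by that measure (under 40% early, over 60% late) it is early; where it lies on the way, in per cent of the stretch, is another measure. The path runs in one stage.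

The atoms to watch beyond the barrier are again C6 and C5, O3 and C8. What distances do C6-C5 and O3-C8 reach on the way down? At 97% of the stretch of the path in which the bonds change, the electronic energy at B3LYP-D3(BJ)/def2-SVP in the gas phase is 36.9 kcal/mol below the complex of the two partners, with C6-C5 at 1.55 Å (bond order 0.96), O3-C8 at 1.49 Å (0.96). The path goes on beyond the point at 97% of that stretch: the energy there is still 9.0 kcal/mol above the minimum at the product end of the path. The step as drawn carries a reaction energy of -45.9 kcal/mol at B3LYP-D3(BJ)/def2-SVP in the gas phase, in electronic energy, between the minima at the two ends of the path.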